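Start with what the drawing shows. In `C=[CH:7][C@@H:8](N)[C:2](=O)[NH:4]C` the carbon C8 carries four different things: a hydrogen, an amino group, the vinyl group through C7, and the amide carbonyl carbon C2. C2 in turn holds its oxygen and the amide nitrogen N4, and N4 bears a methyl group and a hydrogen. C7 is the inner carbon of the vinyl group, with a methylene end beyond it.

The products are `N[CH:8]=[C:2]=O` and `C=[CH:7][NH:4]C`. Reading one side against the other, the vinyl group leaves C8 and ends up on the amide nitrogen. The bond N4-C7 forms. The bonds C8-C7 and N4-C2 break. What remains of the backbone is the aminoketene, in which C8-C2 rises to a double bond. The whole reaction is `C=[CH:7][C@@H:8](N)[C:2](=O)[NH:4]C>>N[CH:8]=[C:2]=O.C=[CH:7][NH:4]C`.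

The atoms that take part are N4, C7, C8 and C2, and at the saddle point they form a ring of four atoms. The saddle point and the minima on both sides of it were optimised at B3LYP-D3(BJ)/def2-SVP in the gas phase; the other levels are single points on those same structures.

Two questions are open for anyone who wants to quote a number for this step. How high is the climb to that four-membered arrangement? And how does the figure differ when the energy is taken at another level?

A word on bookkeeping comes ahead of the energies: barriers are counted from the minimum at the reactant end of the path; unless something else is named they are given in electronic energy, in the gas phase, at B3LYP-D3(BJ)/def2-SVP.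

For the climb itself, the barrier in electronic energy above the minimum at the reactant end of the path in the gas phase, always with the saddle point and the minima on both sides as optimised at B3LYP-D3(BJ)/def2-SVP, comes to 87.0 kcal/mol at B3LYP-D3(BJ)/def2-SVP, 88.2 kcal/mol at B3LYP/def2-SVP and 86.2 kcal/mol at ωB97M-V/def2-TZVP.

The reaction energies are a separate matter. At the geometry's own level the fragmentation comes with a reaction energy of 40.0 kcal/mol in electronic energy between the minima at the two ends of the path at B3LYP-D3(BJ)/def2-SVP in the gas phase. Next to it stands a reaction energy of 38.4 kcal/mol in electronic energy between the minima at the two ends of the path at B3LYP/def2-SVP//B3LYP-D3(BJ)/def2-SVP in the gas phase. The third entry is a reaction energy of 41.4 kcal/mol in electronic energy between the minima at the two ends of the path at ωB97M-V/def2-TZVP//B3LYP-D3(BJ)/def2-SVP in the gas phase.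

Now the shifts in the barrier, in the same order of levels. For the level with the dispersion term left out, set against B3LYP-D3(BJ)/def2-SVP, B3LYP/def2-SVP//B3LYP-D3(BJ)/def2-SVP raises the barrier, counted from the minimum at the reactant end of the path, by 1.2 kcal/mol, both in electronic energy in the gas phase. For the remaining level, set against B3LYP-D3(BJ)/def2-SVP, ωB97M-V/def2-TZVP//B3LYP-D3(BJ)/def2-SVP moves the barrier, counted from the minimum at the reactant end of the path, by 0.7 kcal/mol, which counts as about the same, both in electronic energy in the gas phase.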